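`C[Si](C)(C)[C:1]1=[CH:2][C:3](=[O:10])[C:5](=[O:8])[O:9]1>>C[Si](C)(C)[C:1]([CH:2]=[C:3]=[O:10])=[O:9].[C-:5]#[O+:8]`

`FC(F)[C:1]1=[CH:2][C:3](=[O:10])[C:5](=[O:8])[O:9]1>>FC(F)[C:1]([CH:2]=[C:3]=[O:10])=[O:9].[C-:5]#[O+:8]`

Taken from left to right as drawn, the one reaction is a loss of carbon monoxide from a furan-2,3-dione to an alpha-oxoketene and so is the other.

One group separates the two structures: the trimethylsilyl member carries a trimethylsilyl group on C1, and the difluoromethyl member carries a difluoromethyl group there. The left-hand side of each reaction is one molecule, a five-membered ring with one oxygen atom in it and two adjacent carbonyl groups. The right-hand side is two molecules, an open-chain alpha-oxoketene and carbon monoxide. The bond changes are the same in both reactions. O9-C5 and C5-C3 are gone, and the ring is open. C5 and O8 make up the carbon monoxide, and C5-O8, a double bond on the left, is a triple bond on the right. O9-C1 rises to a double bond, as does C3-C2, and C2-C1 drops to a single bond. The changed group is bonded to C1 on both sides. C1 is an end of O9-C1 and of C2-C1, so the group sits on an atom whose bonds change. C5, the atom shared by both broken bonds, lies two bonds from C1 through O9 on the left-hand side; on the right-hand side it belongs to a separate molecule from the group.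

The structures of reactants and products were optimised once, at B3LYP-D3(BJ)/def2-SVP, and both levels use them; the four reaction energies are electronic energies, computed for the gas phase; one definition serves both members: right-hand side less left-hand side, taken between the separate, relaxed molecules of the two sides; two reaction energies within 1.0 kcal/mol of each other are too close to call; otherwise the more negative one is named as the lower.

Taken at M06-2X/def2-TZVP, the reaction energy is 18.1 kcal/mol in the trimethylsilyl member's case and 10.0 kcal/mol in the difluoromethyl member's: a difference of 8.1 kcal/mol, and the difluoromethyl member lies lower.

At ωB97M-V/def2-TZVP, 18.0 kcal/mol is computed as the reaction energy of the trimethylsilyl member, 9.9 kcal/mol as that of the difluoromethyl member; the difluoromethyl member's reaction energy is the lower of the two, by 8.1 kcal/mol.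

On paper, the difluoromethyl member's reaction forwards and the trimethylsilyl member's backwards add up to an exchange, whose energy is the difluoromethyl member's reaction energy less the trimethylsilyl member's.

Putting ωB97M-V/def2-TZVP in place of M06-2X/def2-TZVP shifts the trimethylsilyl member's reaction energy by -0.1 kcal/mol and the difluoromethyl member's by -0.1 kcal/mol; the difference is -8.1 kcal/mol both times: unchanged to the tenth.

Within the class (345 counted pairs from 238 reactions), one reaction energy shifts by 0.6 kcal/mol and a pair's difference by 0.2 kcal/mol (median sizes); in eight pairs out of ten the difference changes by 0.7 kcal/mol at most; for the 197 pairs that can be ranked at M06-2X/def2-TZVP, the ranking at ωB97M-V/def2-TZVP is the same in 184, reversed in none and too close to call in 13; that count includes this pair.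

If a further pair from the class is to be judged, take the difference as it stands at M06-2X/def2-TZVP and use that value at ωB97M-V/def2-TZVP: eight pairs out of ten stay within 0.7 kcal/mol; of the 197 ranked pairs the ranking survives in 184; single reaction energies are shifted at least twice as much, 0.6 kcal/mol against 0.2 kcal/mol in the median; what is measured is the change of level, not the error of either level.

In this pair the difference is the same to the tenth at both settings, within the rule's 0.7 kcal/mol; the ranking is the same both times: the difluoromethyl member lies lower at M06-2X/def2-TZVP and at ωB97M-V/def2-TZVP.

How often such an estimate holds was counted on some computed cases of the class; for further cases it may hold less often.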